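On the left of `C[C@@H:6]1[CH:2]=[C:7](F)[CH2:9][C:5](=O)[O:1]1>>C/[CH:6]=[CH:2]\[C:7](F)=[CH2:9].O=[C:5]=[O:1]` stands a six-membered cyclic ester, and on the right stand a fluorinated diene and carbon dioxide. Take the ring atom by atom, starting at the ring oxygen O1. O1 is bonded to the carbonyl carbon C5 on one side and to C6 on the other. C6 carries the methyl group and one hydrogen, and it is the one stereocentre in the drawn ring. Next to C6 stands C2, which carries one hydrogen and is double-bonded to C7. C7 carries the fluorine. C9 is a methylene group, and it links C7 to the carbonyl carbon C5.

Comparing the two sides tells us what has to happen. Two ring bonds must go: C9-C5 breaks and C6-O1 breaks. C5 leaves with O1 and its carbonyl oxygen as carbon dioxide, and O1-C5 rises to a double bond. The four carbons C6, C2, C7 and C9 stay behind as a chain. In that chain C2-C6 rises to a double bond, C9-C7 rises to a double bond, and C7-C2 drops to a single bond. The fluorine stays on C7, next to the methylene end C9, and the methyl group stays on C6 at the other end of the diene. C6 stops being a stereocentre, and the drawn product has the methyl group and C7 on the same side of the C2-C6 double bond. No link appears between atoms that were apart in the ring: every bond that changes already stands in the starting material. One molecule goes in and two come out.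

How high is the barrier to this ring opening? Each number in a solvent rests on single points at the gas-phase geometries, in electronic energy at B3LYP-D3(BJ)/def2-SVP, and is set against the gas phase; the barrier is counted from the minimum at the reactant end of the path; up to 0.5 kcal/mol counts as about the same. The calculation gives the step a barrier of 39.5 kcal/mol in the gas phase. In acetonitrile the conductor-like model lowers the barrier by 3.2 kcal/mol and SMD lowers it by 2.6 kcal/mol. In toluene the conductor-like model lowers the barrier by 1.6 kcal/mol and SMD lowers it by 1.0 kcal/mol. In the conductor-like model the barrier comes out 1.6 kcal/mol lower in acetonitrile than in toluene. By charge is meant the IAO charge. The labelled atoms are the ring atoms as drawn, O1, C2, C5, C6, C7 and C9; at them C9-C5 and C6-O1 break, C9-C7, C2-C6 and O1-C5 rise to double bonds, and C7-C2 drops to a single bond. Signs aside, the labelled atoms bear 0.23 e more charge at the transition state than at the reactant end of the path. Of every 100 steps computed alike whose labelled atoms bear over 0.10 e more charge, signs aside, at the transition state, acetonitrile in the conductor-like model lowers the barrier in 64, leaves it about the same in 20 and raises it in 16: this step is one of the 64 with the lower barrier; in SMD acetonitrile lowers this step's barrier.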